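Here is the problem as it is set. Methanol meets an imine that carries an amino alcohol carbon next to its imine carbon: `C[OH:9].[H]/N=[C:4](/C)[CH:2](N)O>>N[CH2:2]O.[H]/N=[C:4](/C)[O:9]C`. How high is the barrier, and how long are the four changing bonds at the transition state? Bond orders (Wiberg, IAO basis) and IAO charges are ours, at B3LYP-D3(BJ)/def2-SVP on the geometries of the RGD1 data set. The saddle point and the energies are that set's own: electronic energies at B3LYP-D3/TZVP in the gas phase, each side as the set optimised it, each molecule on its own. The set assigned the saddle point to this reaction with a trained classifier, and it reports no path followed from it at a DFT level.

Begin with the drawings. In the reactants, O9 holds H9, and C2 is bonded to C4. In the products, C2 holds the former H9, and C4 is bonded to O9. So C2-H9 forms, C4-O9 forms, O9-H9 breaks and C2-C4 breaks. Which atoms make up the reacting ring? H9, O9, C4 and C2, a ring of four atoms.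

What would you expect with no computer at hand? The forecaster reasoned that splitting a carbon-carbon single bond through such a small ring, with no catalyst, should be very costly. It thought that the unsaturated C4 could take up O9 through its pi system, and that this should bring the cost down somewhat. The forecaster judged that the reaction energy would give the barrier scant help. On geometry, the forecaster argued that H9 could reach C2 only once C2 had drawn well away from C4, so it expected a strongly stretched C2-C4. It pictured C4 as almost tetrahedral, so that C4-O9 should be close to a finished single bond.

Now the energies. For this case the calculation gives a barrier above the separate reactants that comes to 74.8 kcal/mol. The blind forecast of 70.0 kcal/mol for the barrier came out 4.8 kcal/mol too low. Beside it stands a reaction energy of -4.2 kcal/mol. The way back has a reverse barrier of 79.0 kcal/mol above the separate products.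

How long are the four bonds? The optimised saddle point has 1.39 Å for C2-H9 and 2.03 Å for C4-O9 and 1.23 Å for O9-H9 and 2.26 Å for C2-C4 at the transition state. On the new carbon-oxygen contact: the forecast of 1.60 Å for C4-O9 came out 0.43 Å too short. As for the carbon-carbon bond, the forecast of 2.05 Å for C2-C4 came out 0.21 Å too short.

How far has each of these two come? C2-C4 has made 75% of its change in bond order, and C4-O9 has made 30% of its change in bond order. At the transition state, C2-C4 is further along than C4-O9.

Answer: a barrier of 74.8 kcal/mol above the separate reactants at B3LYP-D3/TZVP; C2-H9 at 1.39 Å and C4-O9 at 2.03 Å and O9-H9 at 1.23 Å and C2-C4 at 2.26 Å at the transition state.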